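`C=[CH:1][N+:3](C)(C#N)[O-:6]`

Nitrogen N3 in the starting molecule carries four groups, a vinyl group through C1, a methyl group, a cyano group and the oxygen O6: `C=[CH:1][N+:3](C)(C#N)[O-:6]>>C=[CH:1][O:6][N:3](C)C#N`. The steps of one class all share one pattern of changing bonds between the same elements; in this step a carbon-oxygen bond forms and a carbon-nitrogen bond breaks; the members are steps that start from one molecule, taken from a public data set and computed anew. For the class it counts which bonds change and which of them share an atom, nothing else in the molecule; no member has more than 10 non-hydrogen atoms. N3 bears a formal positive charge and O6, its neighbour, a formal negative charge; the molecule as a whole is neutral. O6 has N3 as its one bonded partner. C1 is the inner carbon of the vinyl group: beyond N3 it bears one hydrogen and a double bond to the terminal methylene carbon. The cyano group is joined to N3 through its carbon, whose triple bond runs out to a terminal nitrogen. C1 and O6 are both bonded to N3 and have no bond to each other in the starting molecule. In this step N3-C1 breaks and C1-O6 forms, and the vinyl group passes from nitrogen to oxygen. The product is new in its carbon-oxygen bond: C1 now bears O6 in place of N3, O6 is a neutral oxygen with two bonds, one to C1 and one to N3, and N3 is a neutral nitrogen with three bonds, to O6, the methyl group and the cyano group. Geometries from B3LYP-D3(BJ)/def2-SVP; on them electronic energies in the gas phase, barriers from the minimum at the reactant end of the path. The barrier of this step: 27.5 kcal/mol at M06-2X/def2-TZVP; 27.2 kcal/mol at ωB97M-V/def2-TZVP; the move, -0.3 kcal/mol. For that change the class's median is -2.1 kcal/mol over 145 steps computed alike; eight of ten lie between -3.2 kcal/mol and +0.1 kcal/mol; this step lies inside that span. A median move of -2.1 kcal/mol is less than the scatter around it: the allowance counts for more than the median; for a next step computed alike expect the barrier at ωB97M-V/def2-TZVP within 2.2 kcal/mol of its barrier at M06-2X/def2-TZVP plus the class's median: eight of ten or more of the counted steps lay inside. Taken as it is, this step's barrier at M06-2X/def2-TZVP misses the one at ωB97M-V/def2-TZVP by 0.3 kcal/mol; adding the median gives 25.4 kcal/mol and leaves 1.8 kcal/mol: within the allowance; on this step the median added makes the miss larger, not smaller. This step is one of the 145 steps counted.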